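Notes to self on the allyl shift in `[CH2:10]=[CH:11][CH2:8][O:6][c:9]1cc[c:1](SC)[cH:2][cH:3]1`, going to `C=CC[C@@H]1C=C(SC)C=CC1=O`.

On seeing the structures, the forecaster thought of a sigmatropic shift of the allyl group from the ether oxygen to the neighbouring ring carbon. The forecaster pictured six atoms in a cyclic array, taken in the boat arrangement. What anyone can read off the drawing: O6 sits on ring carbon C9 and carries the allyl chain through C8. C3 is the ring carbon next to C9. The allyl chain runs C8, C11, C10. O6-C8 breaks and C3-C10 forms, and the product is drawn as a ring ketone with the allyl group on C3. The methylthio group sits on C1, across the ring from C9.

For the barrier, the forecaster reasoned that the ring gives up its special stabilisation in this step, so the cost should exceed that of an open-chain allyl vinyl ether. It reasoned that the boat should cost extra over a chair, since the overlap between the two allylic fragments was thought to be poorer. The methylthio group was expected to help by a small amount, because the forecaster judged it too remote from the bond-forming site to matter.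

For the geometry, the forecaster expected the carbon-oxygen bond to be stretched only moderately. The new carbon-carbon contact should be the longer of the two, and the forecaster argued that the boat would push the terminal carbons apart. Bond making and bond breaking were expected to be about midway, so the forecaster guessed a central transition state.

Now the computed side, geometry to begin with. At the start, the ether link is an ordinary single bond, with an O6-C8 distance of 1.42 Å at the reactant end of the path. The saddle point then shows an O6-C8 distance of 2.23 Å at the transition state. The forecast of 1.92 Å for O6-C8 came out 0.31 Å too short. The other contact of the six-membered ring at the saddle point is the carbon-carbon one, for which the optimised structure has a C3-C10 distance of 2.31 Å. On this length, the forecast of 2.25 Å for C3-C10 came out 0.06 Å too short, which counts as a hit. For reference, the finished bond comes with a C3-C10 distance of 1.57 Å at the product end of the path.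

Next question: how high is the saddle point? A convention, so I do not forget it: unless something else is named, an energy here is an electronic energy at ωB97M-V/def2-TZVP on geometries from B3LYP-D3(BJ)/def2-SVP in the gas phase, and a barrier is counted from the minimum at the reactant end of the path. The path computed for this step runs through the boat saddle point, though the chair is lower in energy. The climb from the ether comes out as a barrier of 43.8 kcal/mol in electronic energy above the minimum at the reactant end of the path at ωB97M-V/def2-TZVP//B3LYP-D3(BJ)/def2-SVP in the gas phase. The blind forecast of 36.0 kcal/mol for the barrier in electronic energy above the minimum at the reactant end of the path at ωB97M-V/def2-TZVP//B3LYP-D3(BJ)/def2-SVP in the gas phase came out 7.8 kcal/mol too low. The dienone end of the path gives a reaction energy in electronic energy between the minima at the two ends of the path at ωB97M-V/def2-TZVP//B3LYP-D3(BJ)/def2-SVP in the gas phase that comes to 8.6 kcal/mol.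

Then how far each bond has come. Another convention: by bond order is meant the Wiberg bond order in the IAO basis, by charge the IAO charge, at B3LYP-D3(BJ)/def2-SVP. The calculation finds a bond order of 0.24 for O6-C8 at the transition state and a bond order of 0.32 for C3-C10. Put as progress, O6-C8 has covered 75% of the way to its product bond order, and C3-C10 has covered 34% of the way to its product bond order. As for the sequence, along the path O6-C8 changes before C3-C10. The bonds that only shift their order are worth a look too: around the oxygen there is a bond order of 1.48 for C9-O6 at the transition state, and in the allyl chain a bond order of 1.54 for C8-C11 and a bond order of 1.43 for C11-C10. The oxygen itself carries -0.33 e on O6 at the reactant end of the path and -0.46 e on O6 at the transition state. Overall the step has a synchronicity of 0.62 at the transition state, and the path runs in one stage. Averaging the two main bonds, on average the two forming and breaking bonds stand at 55% of their change in bond order at the transition state. Where that places the saddle point along the path: the blind forecast that the transition state would be central holds: this is a central transition state.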